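The question is how high the barrier of the step `CC(C)(C(N)=O)[CH:6]([OH:8])[CH3:9]>>[H]/[O+:8]=[C-:6]/C(C)(C)C(N)=O.[CH4:9]` comes out at each of three levels of theory.

In the reactant `[CH3:9][CH:6]([OH:8])C(C)(C)C(N)=O`, C6 carries the hydroxyl group with O8, the hydrogen H6 and the methyl group C9. Its fourth bond leads to a neighbouring carbon that bears two further methyl groups and an amide group. That neighbouring carbon and its substituents appear unchanged in the product `[H]/[O+:8]=[C-:6]/C(C)(C)C(N)=O`, which leaves with `[CH4:9]`, methane. The structures as drawn demand the following changes: C6-C9 breaks, C6-H6 breaks, and C9-H6 forms as a new bond, all in the same step. C6-O8 rises to a double bond, and the drawing puts a formal plus charge on O8 and a formal minus charge on C6.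

The saddle point and the minima on both sides were optimised at B3LYP-D3(BJ)/def2-SVP; M06-2X/def2-TZVP and ωB97M-V/def2-TZVP are single points on those structures. At the saddle point, three of the four named atoms form a ring, and a bond that changes lies outside it.

How high is the barrier at the level of the geometry? What do the two single-point levels give for this step? How far does each stand from the first number?

Unless something else is named, an energy here is an electronic energy at B3LYP-D3(BJ)/def2-SVP in the gas phase, and a barrier is counted from the minimum at the reactant end of the path. The step comes with a barrier of 85.7 kcal/mol in electronic energy above the minimum at the reactant end of the path at B3LYP-D3(BJ)/def2-SVP in the gas phase. The single point named first brings a barrier of 91.1 kcal/mol in electronic energy above the minimum at the reactant end of the path at M06-2X/def2-TZVP//B3LYP-D3(BJ)/def2-SVP in the gas phase. The single point named second brings a barrier of 90.4 kcal/mol in electronic energy above the minimum at the reactant end of the path at ωB97M-V/def2-TZVP//B3LYP-D3(BJ)/def2-SVP in the gas phase.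

Now the two ends of the path. The products and the reactant stand apart by a reaction energy in electronic energy between the minima at the two ends of the path at B3LYP-D3(BJ)/def2-SVP in the gas phase that comes to 64.0 kcal/mol. The single point named first brings a reaction energy in electronic energy between the minima at the two ends of the path at M06-2X/def2-TZVP//B3LYP-D3(BJ)/def2-SVP in the gas phase that comes to 64.2 kcal/mol, and the single point named second brings a reaction energy in electronic energy between the minima at the two ends of the path at ωB97M-V/def2-TZVP//B3LYP-D3(BJ)/def2-SVP in the gas phase that comes to 61.9 kcal/mol.

There remains the distance of each single point from the level of the geometry. For the first of them, going from B3LYP-D3(BJ)/def2-SVP to M06-2X/def2-TZVP//B3LYP-D3(BJ)/def2-SVP, in electronic energy in the gas phase, raises the barrier, counted from the minimum at the reactant end of the path, by 5.4 kcal/mol. For the second, going from B3LYP-D3(BJ)/def2-SVP to ωB97M-V/def2-TZVP//B3LYP-D3(BJ)/def2-SVP, in electronic energy in the gas phase, raises the barrier, counted from the minimum at the reactant end of the path, by 4.8 kcal/mol.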